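A fluorine-bearing benzene ring and a silyl group sit at the reacting carbons of this step: `Fc1ccccc1/[CH:4]=[CH:8]/[CH2:2][SiH3:3]>>Fc1ccccc1[C@@H:4]([CH:8]=[CH2:2])[SiH3:3]`. The step drawn here, read from left to right, is a 1,3-silyl shift of an allylsilane.

What is the reactant, `Fc1ccccc1/[CH:4]=[CH:8]/[CH2:2][SiH3:3]`? It holds a chain of three carbons, C4, C8 and C2, with a double bond between C4 and C8, drawn E. C4 carries one hydrogen and the ring, and the fluorine stands on the ring carbon next to the one bonded to C4. C8 carries one hydrogen and links C4 to C2. C2 is a methylene carbon bonded to Si3, and Si3 carries three hydrogens. The molecule has no stereocentre as drawn.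

Which bonds change, and between which atoms? Si3-C4 forms. Si3-C2 breaks. C2-C8 rises to a double bond, and C8-C4 drops to a single bond. Silicon thus changes its carbon partner, from one end of the three-carbon chain to the other, while the double bond passes from the C4 side of C8 to the C2 side. No bond to hydrogen or fluorine changes, and the benzene ring stays as drawn. Reactant and product are isomers.

What is new in the product, `[CH2:2]=[CH:8][C@@H:4]([SiH3:3])c1ccccc1F`? C4 is now a stereocentre, drawn with one definite configuration, and it bears four different groups: the ring, a hydrogen, the silyl group and a vinyl group made of C8 and C2. C2 is now a terminal methylene end with no silicon on it.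

Counted from the reactant at its lowest located minimum: electronic energies, gas phase, geometries from B3LYP-D3(BJ)/def2-SVP throughout. Between B3LYP/def2-SVP and B3LYP-D3(BJ)/def2-SVP this step's barrier moves by -2.2 kcal/mol: from 49.1 kcal/mol to 46.9 kcal/mol. Over 138 steps of the class, computed alike, that change has a median of -1.6 kcal/mol; its middle eight tenths run from -2.6 kcal/mol to -0.4 kcal/mol: this step lies inside that span. A next step of this class computed alike: its barrier at B3LYP/def2-SVP plus the class's median, give or take 1.2 kcal/mol, is what to expect at B3LYP-D3(BJ)/def2-SVP: it held in eight of ten or more of these steps. For this step too the sum came within the allowance: 47.5 kcal/mol, 0.6 kcal/mol from its barrier at B3LYP-D3(BJ)/def2-SVP; without the median added the miss is 2.2 kcal/mol; this step is one of the 138 steps counted.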